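I start with what is drawn. The first molecule is `[CH2:3]=[CH:1][C:5](=[CH2:8])C`, and the second is `[O:4]=[CH:9]Cc1ccc(F)cc1`. In the first, C5 carries a methyl group and the methylene end C8. C5 is also bonded to C1, and C1 carries the other methylene end, C3. In the second, C9 carries a hydrogen, a fluorobenzyl group and the oxygen O4.

The step as drawn is `C[C:5]([CH:1]=[CH2:3])=[CH2:8].Fc1ccc(C[CH:9]=[O:4])cc1>>C[C:5]1=[CH:1][CH2:3][O:4][C@@H:9](Cc2ccc(F)cc2)[CH2:8]1`.

The step drawn here, read from left to right, is a hetero-Diels-Alder reaction of a diene with a heterodienophile.

Now the bonds. C8-C9 forms. C3-O4 forms. C5-C1 rises to a double bond. C8-C5 drops to a single bond, and so does C1-C3. C9-O4 drops to a single bond as well. The product holds a six-membered ring, with oxygen in it. The transition state is endo.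

How high is the climb? The forecaster reasoned that the carbonyl would be a sluggish dienophile with no Lewis acid present. It reasoned that the carbonyl pi bond was strong and that the energy gap to the diene was wide. The barrier should sit above that of an all-carbon cycloaddition with an activated alkene. The alkyl substituent on C9 would push it up slightly, and the methyl group on the diene should help slightly.

What about the whole reaction? The forecaster expected it to run downhill. Two pi bonds would become two sigma bonds. One of these would be a strong carbon-oxygen bond, but the carbonyl pi bond given up would be strong too. The forecaster expected less energy released than in a carbon-only cycloaddition.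

Now I need an energy. Unless the sentence names something else, read every energy as electronic energy at ωB97M-V/def2-TZVP on geometries from B3LYP-D3(BJ)/def2-SVP in the gas phase and every barrier as measured from the separated molecules.

For this saddle point, the calculation gives a barrier of 24.6 kcal/mol at ωB97M-V/def2-TZVP//B3LYP-D3(BJ)/def2-SVP in the gas phase, in electronic energy, above the separated molecules.

The blind forecast of 31.0 kcal/mol for the barrier in electronic energy above the separated molecules at ωB97M-V/def2-TZVP//B3LYP-D3(BJ)/def2-SVP in the gas phase turned out 6.4 kcal/mol too high.

I turn to the level of theory. Level after level on the same structures (the saddle point and the minima on both sides, from B3LYP-D3(BJ)/def2-SVP), the barrier in electronic energy above the separated molecules in the gas phase reads 18.7 kcal/mol at B3LYP-D3(BJ)/def2-SVP, 25.9 kcal/mol at B3LYP/6-31G(d), 18.1 kcal/mol at B3LYP-D3(BJ)/6-31G(d), 23.7 kcal/mol at M06-2X/6-311+G(d,p) and 24.6 kcal/mol at ωB97M-V/def2-TZVP.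

I take the shifts in turn. With B3LYP-D3(BJ)/def2-SVP as the reference, B3LYP/6-31G(d)//B3LYP-D3(BJ)/def2-SVP gives a barrier, counted from the separated molecules, that is 7.2 kcal/mol higher, in electronic energy in the gas phase. Next, with B3LYP-D3(BJ)/def2-SVP as the reference, B3LYP-D3(BJ)/6-31G(d)//B3LYP-D3(BJ)/def2-SVP moves the barrier, counted from the separated molecules, by no more than 0.6 kcal/mol, in electronic energy in the gas phase: the two values count as about the same. Last, with B3LYP-D3(BJ)/def2-SVP as the reference, M06-2X/6-311+G(d,p)//B3LYP-D3(BJ)/def2-SVP gives a barrier, counted from the separated molecules, that is 5.0 kcal/mol higher, in electronic energy in the gas phase.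

I follow the path to the product.

The geometry's own level yields a reaction energy of -24.2 kcal/mol at B3LYP-D3(BJ)/def2-SVP in the gas phase, in electronic energy, between the minima at the two ends of the path.

The path also has a reaction energy of -25.0 kcal/mol at ωB97M-V/def2-TZVP//B3LYP-D3(BJ)/def2-SVP in the gas phase, in electronic energy, between the minima at the two ends of the path.

The separated species show a reaction energy of -29.2 kcal/mol at ωB97M-V/def2-TZVP//B3LYP-D3(BJ)/def2-SVP in the gas phase, in electronic energy, between the separate, relaxed molecules of the two sides.

The blind forecast of -21.0 kcal/mol for the reaction energy in electronic energy between the separate, relaxed molecules of the two sides at ωB97M-V/def2-TZVP//B3LYP-D3(BJ)/def2-SVP in the gas phase turned out 8.2 kcal/mol too high.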